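`C[c:4]1[cH:1][cH:8]c(=O)o[cH:3]1.CC(C)(C)[C:5]#[CH:9]`

Start with the drawing. Both reactions use the same ring, `C[c:4]1[cH:1][cH:8]c(=O)o[cH:3]1`. In it, C3 carries a hydrogen and stands next to the ring oxygen, C4 carries the methyl group, and C8 stands next to the carbonyl carbon. The partner is a terminal alkyne, with a hydrogen on C9 and the varied group on C5: tert-butyl in `[CH:9]#[C:5]C(C)(C)C` and 2-pyridyl in `[CH:9]#[C:5]c1ccccn1`. Two bonds form, C8-C5 and C3-C9. The varied group therefore sits directly on an atom that gains a bond. In the product, `C[C:4]1=[CH:1][C@H:8]2C(=O)O[C@@H:3]1[CH:9]=[C:5]2C(C)(C)C` for the tert-butyl member, the ester link survives as a bridge across the new ring, C5-C9 drops from a triple to a double bond, C1-C8 and C3-C4 become single bonds, and C1-C4 gains double-bond character.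

The forecaster judged the ring electron-poor because of its ester group. From the structures, one would expect the 2-pyridyl group to extend the conjugation of the triple bond and to take up electron density. The forecaster reasoned that this conjugation would stabilize the partial bonds in the forming ring. The tert-butyl group was expected to do none of this. The forecaster thought that it would hinder the approach of C5 to C8 and give nothing back electronically. The forecaster concluded that the 2-pyridyl member would have the lower barrier and estimated the gap between the two.

What follows is electronic energy at ωB97M-V/def2-TZVP on geometries from B3LYP-D3(BJ)/def2-SVP in the gas phase wherever nothing else is named, with each barrier counted from the separated molecules. The blind forecast that the 2-pyridyl member would have the lower barrier holds: the barrier in electronic energy above the separated molecules at ωB97M-V/def2-TZVP//B3LYP-D3(BJ)/def2-SVP in the gas phase for the 2-pyridyl member, 20.9 kcal/mol, is lower than that for the tert-butyl member, 23.2 kcal/mol. On the size of the gap, the blind forecast of 3.5 kcal/mol for the gap by which the 2-pyridyl member would lie below the other, both barriers taken in electronic energy above the separated molecules at ωB97M-V/def2-TZVP//B3LYP-D3(BJ)/def2-SVP in the gas phase, came out 1.2 kcal/mol too large, which counts as a hit. From one member to the other, the barrier in electronic energy above the separated molecules at ωB97M-V/def2-TZVP//B3LYP-D3(BJ)/def2-SVP in the gas phase of the 2-pyridyl member lies 2.3 kcal/mol below that of the tert-butyl member.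

How far has each new bond come at the transition state? The bond orders are of Wiberg's kind, in the IAO basis, at B3LYP-D3(BJ)/def2-SVP. The group sits on C5. The bond to look at next is C8-C5, the one that C5 gains. For this bond, the share of its change in bond order that C8-C5 has made at the transition state of the 2-pyridyl member, 19%, is smaller than that at the transition state of the tert-butyl member, 25%. At the other end of the alkyne, the share of its change in bond order that C3-C9 has made at the transition state of the tert-butyl member, 40%, is smaller than that at the transition state of the 2-pyridyl member, 46%. Over the pair, the mean share of their change in bond order that the two forming bonds have made at the transition state of the tert-butyl member, 32%, and that at the transition state of the 2-pyridyl member, 33%, are about the same. At the transition state of the 2-pyridyl member, C3-C9 is further along than C8-C5. A single figure describes how evenly the two bonds change: the synchronicity at the transition state of the 2-pyridyl member, 0.59, is smaller than that at the transition state of the tert-butyl member, 0.78. As for the place on the path, the transition state is early in both members.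

Now the far side of the step, where the products stand: the reaction energy in electronic energy between the separate, relaxed molecules of the two sides at ωB97M-V/def2-TZVP//B3LYP-D3(BJ)/def2-SVP in the gas phase for the 2-pyridyl member, -44.0 kcal/mol, is lower than that for the tert-butyl member, -41.5 kcal/mol. Back at the barriers, the geometry's own level gives this comparison: the barrier in electronic energy above the separated molecules at B3LYP-D3(BJ)/def2-SVP in the gas phase for the tert-butyl member, 18.5 kcal/mol, is higher than that for the 2-pyridyl member, 15.3 kcal/mol.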